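Four bonds to track in `C[C:3](N)([CH2:8][OH:2])[CH:4](N)O>>C[C:3](N)([OH:2])[CH2:8][CH:4](N)O`: C4-C8 and C3-O2 form, C3-C4 and C8-O2 break. Reactant side: C3 carries a methyl group, an amino group, the methylene carbon C8 and the carbon C4. O2 is the hydroxyl oxygen on C8. C4 carries its own amino group, its own hydroxyl group and one hydrogen. Product side: C3 keeps the methyl and amino groups and now holds O2 as a hydroxyl group, and C8 is a methylene link between C3 and C4. So two ends trade places: C4 goes over from C3 to C8, and O2 goes over from C8 to C3. C3 and C8 are joined on both sides of the arrow. The carbon chain branches at C3 in the reactant and runs unbranched in the product. Every hydrogen stays on the atom that holds it in the reactant. In the calculation the reacting atoms form a ring of four atoms at the transition state.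

Open here: where the transition state lies on the path, how high the barrier is, and how the four bonds time their changes. For bonds, charges are IAO charges and bond orders are Wiberg bond orders in the IAO basis. For energies, barriers are counted from the minimum at the reactant end of the path; unless something else is named they are given in electronic energy, in the gas phase, at B3LYP-D3(BJ)/def2-SVP.

Where on the path does the transition state lie? The transition state lies at 47% of the stretch of the path in which the bonds change. How much of the bond change stands at that point? The four forming and breaking bonds have made 50% of their change in bond order at the transition state, on average: by that measure (under 40% early, over 60% late) it is central; where it lies on the way, in per cent of the stretch, is another measure.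

The atoms to look at there are C4 and O2, each with an old partner and a new one: C3 and C8 for C4, C8 and C3 for O2. 47% into the stretch of the path in which the bonds change, the electronic energy at B3LYP-D3(BJ)/def2-SVP in the gas phase stands at 94.8 kcal/mol above the minimum at the reactant end of the path; C4-C8 is 2.06 Å long (bond order 0.42), C3-O2 is 2.36 Å long (0.11), C3-C4 is 2.36 Å long (0.17), C8-O2 is 1.96 Å long (0.36).

How high is the barrier? The climb comes out as a 94.8 kcal/mol barrier in electronic energy above the minimum at the reactant end of the path at B3LYP-D3(BJ)/def2-SVP in the gas phase. Beside it stands a 95.9 kcal/mol barrier in electronic energy above the minimum at the reactant end of the path at ωB97M-V/def2-TZVP//B3LYP-D3(BJ)/def2-SVP in the gas phase.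

Do the four bonds change together or one after the other? Along the path C3-C4 changes before C3-O2, and along the path C8-O2 changes before C3-O2. The path runs in one stage.

The bond to watch next is C3-O2. 75% into the stretch of the path in which the bonds change, the electronic energy at B3LYP-D3(BJ)/def2-SVP in the gas phase stands at 55.5 kcal/mol above the minimum at the reactant end of the path; C4-C8 is 1.58 Å long (bond order 0.93), C3-O2 is 2.17 Å long (0.51), C3-C4 is 2.44 Å long (0.01), C8-O2 is 2.34 Å long (0.03). At 75% of that stretch the path is not yet at its end: the energy there lies 57.4 kcal/mol above the minimum at the product end of the path. The reaction as drawn comes with a -1.9 kcal/mol reaction energy in electronic energy between the minima at the two ends of the path at B3LYP-D3(BJ)/def2-SVP in the gas phase.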